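Here is today's case, and please read it from the structures: `[CH:9]#[C:7]c1nc(C(Nc2ccc(OC)cc2)=O)cs1.COc1ccc(cc1)[N:8]=[N+:6]=[N-:5]>>c1c(NC(=O)c2csc(n2)-[c:7]2[n:5][n:6][n:8]([cH:9]2)-c2ccc(cc2)OC)ccc(c1)OC`.

The forecaster's first thought on seeing this pair was that both linear units would have to bend. It reasoned that the azide would also have to give up some of its delocalisation. The forecaster was given the drawings, the changing bonds, the method and what was asked, but no number.

As drawn, the step is a cycloaddition of an azide to a terminal alkyne that gives the 1,4-triazole.

So what should you make of the barrier? The forecaster argued that dispersion contact between the partners should lower it when counted from separated molecules. It thought the carboxamide would make the thiazole ring poorer in electrons, and it expected that ring to act as a mild acceptor on the alkyne. It reasoned that the methoxy group would make the aryl azide richer in electrons. The forecaster concluded that this pairing should lower the barrier slightly.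

Now look at the atoms. In the drawing, C7 carries the thiazole ring and C9 carries hydrogen. N8 carries the anisyl ring, and N5 is the terminal nitrogen. C9-N8 and C7-N5 form. In the product a five-membered ring has closed.

What about the lengths of those new bonds? The forecaster reasoned that the acceptor at C7 would polarise the triple bond and make C9 the electrophilic end. It expected N8 to be the more nucleophilic end of the azide, with the methoxy group pushing density towards it. It also expected the ring on C7 to keep the C7-N5 contact longer. It concluded that C9-N8 should be the shorter of the two.

Now to the calculation. From here on, values are gas-phase electronic energy, counted from the separated molecules. A neural network potential named OrbMol v2 gave the structures and energies. The potential imitates ωB97M-V/def2-TZVPD. Energies and geometries both carry a correction from a small network taught on like steps at the potential's target DFT level.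

How high is the climb? The calculation yields a 19.4 kcal/mol barrier, and the blind guess of 18.0 kcal/mol for the barrier lies 1.4 kcal/mol under the calculated value. Next comes an energy change of -76.5 kcal/mol between the isolated, relaxed molecules of the two sides. One initial conformer stands behind the barrier.

And the bonds? For these, Wiberg bond orders and charges were computed with GFN2-xTB. The saddle point shows C9-N8 with a bond order of 0.29 at the transition state and C7-N5 with a bond order of 0.24. Within the alkyne unit you read C9-C7 with a bond order of 2.50. Within the azide unit you read N8-N6 with a bond order of 1.43 and N6-N5 with a bond order of 2.11.

What of the distances? Take the C9-N8 contact. The computation returns C9-N8 at 1.35 Å in the path's last minimum. Beside that stands C9-N8 at 2.06 Å in the transition structure, and the forecast of 2.08 Å for C9-N8 is 0.02 Å longer than the calculated value.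

Turn to C7-N5. The optimised structures give a C7-N5 length of 1.36 Å at the product end of the path, and next to it C7-N5 at 2.21 Å in the transition state. The forecast of 2.22 Å for C7-N5 is 0.01 Å longer than the calculated value.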